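Let us put `O=[S@@:2]1[CH2:1][CH:9]=[CH:3][CH2:4][O:8]1` on the board and read it slowly. It is a ring of six atoms as drawn. S2 carries one oxygen outside the ring, and inside the ring it is bonded to the methylene carbon C1 on one side and to O8 on the other. O8 in turn holds the second methylene carbon, C4. Between the two methylene groups lies the double bond C9-C3. So each methylene sits next to the alkene, one bound to sulfur, one bound to oxygen.

The products are `O=[S:2]=[O:8]` and `[CH2:1]=[CH:9][CH:3]=[CH2:4]`. To get there, C1-S2 breaks and C4-O8 breaks. C1-C9 rises to a double bond, and C3-C4 rises to a double bond. C9-C3 drops to a single bond. O8-S2 rises to a double bond. At the saddle point the reacting atoms form a ring of six atoms, and the shape is endo.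

Now we need energies, and a convention for them: energies are given in electronic energy at B3LYP-D3(BJ)/def2-SVP in the gas phase, unless something else is named, and a barrier is counted from the reactant at its lowest located minimum. How high is the barrier where the geometries were found? The optimised structures give a 21.5 kcal/mol barrier in electronic energy above the reactant at its lowest located minimum at B3LYP-D3(BJ)/def2-SVP in the gas phase. And what does the fragmentation cost between the two sides? We find a reaction energy in electronic energy between the separate, relaxed molecules of the two sides at B3LYP-D3(BJ)/def2-SVP in the gas phase that comes to 14.4 kcal/mol.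

What do the other levels say, as single points on these optimised structures? We start with the neighbour by name, where we get a 16.7 kcal/mol barrier in electronic energy above the reactant at its lowest located minimum at B3LYP-D3(BJ)/def2-TZVP//B3LYP-D3(BJ)/def2-SVP in the gas phase. As a shift, set against B3LYP-D3(BJ)/def2-SVP, B3LYP-D3(BJ)/def2-TZVP//B3LYP-D3(BJ)/def2-SVP lowers the barrier, counted from the reactant at its lowest located minimum, by 4.8 kcal/mol, both in electronic energy in the gas phase. Across the reaction we have a reaction energy in electronic energy between the separate, relaxed molecules of the two sides at B3LYP-D3(BJ)/def2-TZVP//B3LYP-D3(BJ)/def2-SVP in the gas phase that comes to 4.3 kcal/mol.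

Next on the board comes a 22.8 kcal/mol barrier in electronic energy above the reactant at its lowest located minimum at PBE0-D3(BJ)/def2-TZVP//B3LYP-D3(BJ)/def2-SVP in the gas phase. Here, set against B3LYP-D3(BJ)/def2-SVP, PBE0-D3(BJ)/def2-TZVP//B3LYP-D3(BJ)/def2-SVP raises the barrier, counted from the reactant at its lowest located minimum, by 1.3 kcal/mol, both in electronic energy in the gas phase. The two sides are separated by a reaction energy in electronic energy between the separate, relaxed molecules of the two sides at PBE0-D3(BJ)/def2-TZVP//B3LYP-D3(BJ)/def2-SVP in the gas phase that comes to 13.2 kcal/mol.

Then the pair that shares a name. One of them yields a 29.3 kcal/mol barrier in electronic energy above the reactant at its lowest located minimum at ωB97X-D/def2-SVP//B3LYP-D3(BJ)/def2-SVP in the gas phase, and set against B3LYP-D3(BJ)/def2-SVP, ωB97X-D/def2-SVP//B3LYP-D3(BJ)/def2-SVP raises the barrier, counted from the reactant at its lowest located minimum, by 7.8 kcal/mol, both in electronic energy in the gas phase. Its partner yields a 24.9 kcal/mol barrier in electronic energy above the reactant at its lowest located minimum at ωB97X-D/def2-TZVP//B3LYP-D3(BJ)/def2-SVP in the gas phase, and set against B3LYP-D3(BJ)/def2-SVP, ωB97X-D/def2-TZVP//B3LYP-D3(BJ)/def2-SVP raises the barrier, counted from the reactant at its lowest located minimum, by 3.4 kcal/mol, both in electronic energy in the gas phase.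

One level remains, and it brings a 26.0 kcal/mol barrier in electronic energy above the reactant at its lowest located minimum at ωB97M-V/def2-TZVP//B3LYP-D3(BJ)/def2-SVP in the gas phase. For the shift we write that set against B3LYP-D3(BJ)/def2-SVP, ωB97M-V/def2-TZVP//B3LYP-D3(BJ)/def2-SVP raises the barrier, counted from the reactant at its lowest located minimum, by 4.5 kcal/mol, both in electronic energy in the gas phase.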